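`CC(C)(C)c1ccc[n:9][c:4]1[N:8]=[N+:6]=[N-:7]`

Question: starting from the azide drawn below, what does the path to the fused ring look like, and how high is its barrier?

The one bond that has to be made is N9-N7, and the drawn step shows where it goes: `CC(C)(C)c1ccc[n:9][c:4]1[N:8]=[N+:6]=[N-:7]>>CC(C)(C)c1ccc[n:9]2[c:4]1[n:8][n:6][n:7]2`. No bond has to be broken: every link between atoms in the reactant stands in the product too. Throughout, charges are IAO charges and bond orders are Wiberg bond orders in the IAO basis. Further bonds stay in place and change their order: C4-N8, C4-N9 and N6-N8 do so in the Kekulé form, while N6-N7, double on both sides in that form, changes only in its computed order.

The reactant is a six-membered ring with one ring nitrogen, and it carries two groups on neighbouring carbons: a tert-butyl group and an azide chain. The chain is attached at C4, the carbon next to the ring nitrogen N9. It runs from N8 through N6 to N7, with a formal positive charge on N6 and a formal negative charge on N7. Read along the atoms, N9, C4, N8, N6 and N7 make a row, and the new bond joins the two ends of that row. The product has a five-membered ring fused to the six-membered ring, and as drawn it carries no formal charges. The tert-butyl group stands on both sides of the arrow, and none of its bonds is among those that change.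

The step drawn here, read from left to right, is an azide-tetrazole ring closure.

Four things are open. How far apart do N9 and N7 stand at points on the path, and what bond order do they share there? Where does the transition state lie? How high is the barrier? In how many stages do the bonds change?

For the energies, unless something else is named, an energy here is an electronic energy at B3LYP-D3(BJ)/def2-SVP in the gas phase, and a barrier is counted from the minimum at the reactant end of the path. The path is now followed from the reactant end. The atoms to look at are N9 and N7, the two ends of the row. 1% into the stretch of the path in which the bonds change, the electronic energy at B3LYP-D3(BJ)/def2-SVP in the gas phase stands at 12.8 kcal/mol above the minimum at the reactant end of the path; N9-N7 is 2.46 Å long (bond order 0.09).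

Next comes the saddle point, the place on the path with the highest energy. Where does it lie? The transition state lies at 42% of the stretch of the path in which the bonds change. Judged by how far the bond changes have come, the transition state is early. The climb to it comes out as a barrier in electronic energy above the minimum at the reactant end of the path at B3LYP-D3(BJ)/def2-SVP in the gas phase that comes to 18.3 kcal/mol, and right beside it stands a barrier in electronic energy above the minimum at the reactant end of the path at ωB97M-V/def2-TZVP//B3LYP-D3(BJ)/def2-SVP in the gas phase that comes to 18.3 kcal/mol. As for the stages, along the path the bonds change in one stage.

And the new bond itself, at what point of the stretch has it come midway? N9-N7 is half changed at 60% of the stretch of the path in which the bonds change. Then the same pair of atoms is looked at again, further along the stretch. 76% into the stretch of the path in which the bonds change, the electronic energy at B3LYP-D3(BJ)/def2-SVP in the gas phase stands at 11.8 kcal/mol above the minimum at the reactant end of the path; N9-N7 is 1.67 Å long (bond order 0.83). At 76% of that stretch the path is not yet at its end: the energy there lies 14.8 kcal/mol above the minimum at the product end of the path. The calculation gives a -3.0 kcal/mol reaction energy in electronic energy between the minima at the two ends of the path at B3LYP-D3(BJ)/def2-SVP in the gas phase.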